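Which bonds have to be made and broken to get from left to right in `C[C@H:5]1[CH:7]=[C:8](c2ccccc2F)[O:3]1>>C/[CH:5]=[CH:7]/[C:8](c1ccccc1F)=[O:3]`?

O3-C5 breaks, and it is the one bond lost outright. The other three changes are changes of order between atoms that stay bonded: O3-C8 rises to a double bond, C7-C5 rises to a double bond, and C8-C7 drops to a single bond.

As drawn, from left to right, this step is a four-electron ring opening of a 2H-oxete.

Now look at the reactant, `C[C@H:5]1[CH:7]=[C:8](c2ccccc2F)[O:3]1`, atom by atom. Its central ring has four atoms: O3, C5, C7 and C8. The ring oxygen O3 is bonded to C5 and to C8 and bears nothing else. C5 is the one saturated ring carbon: it carries a methyl group and a hydrogen, and it is a stereocentre, drawn with one definite configuration. C7 carries a single hydrogen and stands in the ring double bond to C8. C8 is also bonded to O3, and outside the ring it carries a phenyl ring with a fluorine on the carbon next to the point of attachment. The four-membered ring therefore holds one carbon-carbon double bond and two carbon-oxygen single bonds.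

The product, `C/[CH:5]=[CH:7]/[C:8](=[O:3])c1ccccc1F`, is an open-chain ketone. New in it are the carbonyl group, with O3 doubly bonded to C8, which still bears the fluorinated phenyl ring, and the double bond between C5 and C7, drawn trans. C5 now bears the methyl group and one hydrogen, and it is a stereocentre no longer.

Electronic energies in the gas phase, barriers from the reactant at its lowest located minimum; both levels on geometries from B3LYP-D3(BJ)/def2-SVP. At B3LYP/def2-SVP this step's barrier is 23.5 kcal/mol, at B3LYP-D3(BJ)/def2-SVP 23.0 kcal/mol: a move by -0.5 kcal/mol. In its class, 206 steps computed alike, the same change comes to -0.5 kcal/mol in the median and to between -0.9 kcal/mol and 0.0 kcal/mol in eight of ten: this step lies inside that span. The class's median move, -0.5 kcal/mol, is small: what counts on a next step of this class computed alike is the allowance: the barrier at B3LYP/def2-SVP with the median added came within 0.5 kcal/mol of the barrier at B3LYP-D3(BJ)/def2-SVP in eight of ten or more of these steps. For this step too the sum came within the allowance: 23.0 kcal/mol, 0.0 kcal/mol from its barrier at B3LYP-D3(BJ)/def2-SVP.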